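What could the forecaster see, and what not? It had the two drawn structures, the list of bonds that change, and the name of the method; it had no energy, no length and no bond order. The reactant `[H]/N=C1\C[NH:8][C:9](=O)[N:7]=[CH:3]1` is a six-membered ring, and the product `[H]/N=C1\C[NH:8][CH:3]1[N:7]=[C:9]=O` is a four-membered ring that carries an isocyanate group on C3. Between the two pictures N8-C3 forms and N8-C9 breaks. The reacting atoms N8, C9, N7 and C3 make up a ring of four atoms at the saddle point.

What has to be known for a barrier? The forecaster reasoned that the delocalisation between N8 and the carbonyl group at C9 would have to be given up. It also expected the small new ring to be costly, and it expected poor orbital overlap for N8 as it reaches C3 from inside a rigid ring. From these costs it guessed its barrier. For the geometry the forecaster pictured a tight four-centre arrangement with N8 bridging C9 and C3, in which both bonds should be partial and stretched. It expected the forming contact to be the longer of the two and the breaking bond somewhat shorter. The forecaster judged that the product would lie above the reactant, so it expected a balanced transition state, central between the two sides.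

Where does N8 stand at the saddle point? The calculation gives 1.86 Å for N8-C3 and 1.59 Å for N8-C9 at the transition state. How much bonding do these distances carry? A convention is needed here: the bond orders are of Wiberg's kind, in the IAO basis and the charges are IAO charges, at B3LYP-D3(BJ)/def2-SVP on the data set's geometries. With it, the calculation gives N8-C3 with a bond order of 0.56 at the transition state and N8-C9 with a bond order of 0.74. The other two sides of the four-atom ring show C3-N7 with a bond order of 1.26 and C9-N7 with a bond order of 1.37. On the share of the change: the two forming and breaking bonds have made 46% of their change in bond order on average.

How high is the saddle point? Before any energy, the convention: unless something else is named, an energy here is an electronic energy at B3LYP-D3/TZVP in the gas phase, and a barrier is counted from the reactant as the data set optimised it on its own. The energies are the RGD1 data set's own, at B3LYP-D3/TZVP; the set assigned the saddle point to this reaction with a trained classifier and reports no path followed from it at a DFT level; bond orders and charges are ours, at B3LYP-D3(BJ)/def2-SVP on the data set's geometries. The calculation gives a 58.3 kcal/mol barrier in electronic energy at B3LYP-D3/TZVP in the gas phase (above the reactant as the data set optimised it on its own). For the two sides set against each other it gives a reaction energy of 17.9 kcal/mol in electronic energy at B3LYP-D3/TZVP in the gas phase (between the molecules of the two sides, each as the data set optimised it on its own). For the back reaction it gives a reverse barrier of 40.4 kcal/mol in electronic energy at B3LYP-D3/TZVP in the gas phase (above the product as the data set optimised it on its own).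

Now the guesses, one at a time. On the height: the blind forecast of 50.0 kcal/mol for the barrier in electronic energy at B3LYP-D3/TZVP in the gas phase (above the reactant as the data set optimised it on its own) came out 8.3 kcal/mol too low. On the forming bond: the blind forecast of 2.00 Å for N8-C3 at the transition state came out 0.14 Å too long, which counts as a hit. On the breaking bond: the forecast of 1.82 Å for N8-C9 came out 0.23 Å too long. On the position of the saddle point: the blind forecast that the transition state would be central holds: the transition state is central.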